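Bonds to make in `C[C:7]([CH:3]=[CH2:4])=[CH2:9].[CH2:6]=[S:2]>>C[C:7]1=[CH:3][CH2:4][CH2:6][S:2][CH2:9]1`: C4-C6 and C9-S2. Bonds to break outright: none; C4-C3, C7-C9 and C6-S2 each drop to a single bond, and C3-C7 rises to a double bond. The step drawn here, read from left to right, is a hetero-Diels-Alder reaction of a diene with a thiocarbonyl compound. On the left, `[CH2:4]=[CH:3][C:7](=[CH2:9])C` is the diene: a four-carbon chain C4, C3, C7, C9, with a methyl group on C7. Its partner `[CH2:6]=[S:2]` is the thiocarbonyl compound, with S2 bonded to C6 alone. On the right stands one molecule, `C[C:7]1=[CH:3][CH2:4][CH2:6][S:2][CH2:9]1`, a six-membered ring with one sulfur in it. Going round, the ring runs C7, C3, C4, C6, S2, C9 and back to C7. Note for later, at the reacting carbons: C4, C9 and C6 each carry two hydrogens, and nothing else sits on them beyond their bonds in the chain or to S2. C3 carries one hydrogen, C7 none.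

One set of geometries, optimised at B3LYP-D3(BJ)/def2-SVP, serves both levels; all energies are electronic energies in the gas phase; each reaction energy is taken between the separate, relaxed molecules of the two sides. At B3LYP/def2-SVP this step's reaction energy is -40.7 kcal/mol; at B3LYP-D3(BJ)/def2-SVP it is -46.8 kcal/mol, a shift of -6.1 kcal/mol. In this class, with 160 steps counted, the same change of level shifts the reaction energy by -11.5 kcal/mol in the median, by -14.2 kcal/mol to -7.9 kcal/mol in eight of ten; this step, one of those counted, lies over that span. For a further step of this class, take 11.5 kcal/mol off the value at B3LYP/def2-SVP, and the result estimates that step's reaction energy at B3LYP-D3(BJ)/def2-SVP, give or take 3.6 kcal/mol, as far as that span reaches from the median; such a margin covers the move from one level to the other and says nothing of the error left at the second. On this step: -40.7 kcal/mol less 11.5 kcal/mol gives -52.2 kcal/mol; the value computed at B3LYP-D3(BJ)/def2-SVP is -46.8 kcal/mol, a gap of 5.4 kcal/mol, outside the margin; if the 11.5 kcal/mol is left out, the gap comes to 6.1 kcal/mol.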